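Which bonds are new and which are gone in the step `CC(C)[C@H:8]([CH:5]=[CH2:6])[N+:3](C)(C)[O-:7]>>CC(C)/[CH:8]=[CH:5]/[CH2:6][O:7][N:3](C)C`, and what sits at its reacting atoms?

C8 carries an isopropyl group and a hydrogen and is drawn as a stereocentre; next to it lies the vinyl group C5-C6, whose end C6 is a methylene carbon. N3 carries two methyl groups and a formal positive charge, and O7 on N3 carries a formal negative charge. As drawn, from left to right, this step is a [2,3]-Meisenheimer rearrangement of an allylic amine oxide.

The reactant is a single open-chain molecule, a tertiary amine oxide with the allylic carbon C8 on its nitrogen. The product is also a single open-chain molecule, a dimethylhydroxylamine whose oxygen O7 bears an unsaturated carbon chain ending in the isopropyl group. The formal charges at N3 and O7 are gone on the product side, where the drawing has an uncharged nitrogen and an uncharged oxygen. C6-O7 is the new bond, joining the former methylene end to the oxygen. C8-N3 breaks, and the carbon chain thereby leaves the nitrogen. C8 is an alkene carbon in the product, which holds no stereocentre. C6-C5 drops to a single bond. C5-C8 rises to a double bond, drawn trans, with the isopropyl group and C6 on opposite sides of it.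

Everything here is at B3LYP-D3(BJ)/def2-SVP in the gas phase, the geometries and harmonic frequencies too; the class is one in which one molecule becomes another; the two reaction energies told here are taken between the reactant and the product, each at its lowest located minimum, as the product side's energy less the reactant side's. The electronic reaction energy of this step, -17.4 kcal/mol, becomes -18.0 kcal/mol with zero-point energy: the correction amounts to -0.6 kcal/mol. Every vibration keeps some energy even at absolute zero, its zero-point energy, and the correction is the change of that energy; as many molecules leave as entered, and what changes is how stiff the vibrations are. Over all 17,607 computed steps in which one molecule becomes another, whatever their class, none larger than 26 non-hydrogen atoms, the middle one of the corrections is 0.0 kcal/mol; four in five stay between -0.9 kcal/mol and +1.9 kcal/mol; where no class is known, the rule by the count of molecules adds nothing to the electronic reaction energy; keep a margin of 1.9 kcal/mol. Counting this class alone, 91 steps give a median correction of -0.6 kcal/mol, four in five between -1.0 kcal/mol and -0.1 kcal/mol; this step's own correction lies inside that range. For a further step of the class: take 0.6 kcal/mol off its electronic reaction energy to obtain the one with zero-point energy; margin 0.5 kcal/mol, that range's farthest reach from its median, which covers at least four in five of the counted steps; what the margin covers is the correction's spread, not the error of a reaction energy; this class's margin exceeds half of its median correction (0.5 kcal/mol against 0.6 kcal/mol): four in five counted steps are corrected the same way, by anything from -1.0 kcal/mol to -0.1 kcal/mol, so the class's rule gives the sign rather than the amount. This step by the count of molecules: -17.4 kcal/mol unchanged, against -18.0 kcal/mol from the calculation, a gap of 0.6 kcal/mol, inside the count's margin of 1.9 kcal/mol. The class's rule on this step: -17.4 kcal/mol less 0.6 kcal/mol gives -18.0 kcal/mol, which is the computed value to the tenth; of the two the class's rule lands nearer.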